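`[c:7]1([n:5]c2c(cc1)cc(OC1CCN(C(C)C)CC1)cc2)[C:6]([N:2]1[CH2:3]CC[C@H:4]1C#N)=[O:1]`

Take the groups beside the bond you asked about first. On one side, the carbonyl carbon C6 carries O1 and C7 of a quinoline ring. On the other side, the ring nitrogen N2 belongs to a pyrrolidine and carries C3, a plain methylene, and C4, which bears a nitrile. Here is the molecule: `[c:7]1([n:5]c2c(cc1)cc(OC1CCN(C(C)C)CC1)cc2)[C:6]([N:2]1[CH2:3]CC[C@H:4]1C#N)=[O:1]` The moving part is C6-N2, the link between the carbonyl and the pyrrolidine. The motion is a rotation about the bond from carbon to nitrogen of a tertiary amide. Three points mark the path: before the turn, at the saddle point and after the turn. Both energies and geometries were produced by OrbMol v2 (a neural network potential).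

The forecaster, seeing only the drawing, reasoned that the start was the usual arrangement for ring amides, with the bulkier C4 kept away from the aryl group. It judged that the end, with the nitrile-bearing carbon pushed towards the quinoline edge, cost some strain, softened because the hydrogen on C4 could lean towards the lone pair of N5 and because the nitrile left the vicinity of O1. It therefore placed the end only slightly above the start. For the barrier it looked to the lost overlap between the lone pair on N2 and the carbonyl, and it took the pyrrolidine nitrogen as a good donor. It then weighed the withdrawing nitrile, which weakened that donation, and the crowded, slightly twisted aryl group, which lowered the barrier. With the molecule alone in the gas phase, it settled on a moderate barrier. At the saddle it pictured C6-N2 as nearly a single bond with a pyramidal nitrogen.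

Now the energies. Values are gas-phase electronic energy, measured from the starting form. The computation yields a barrier of 16.9 kcal/mol and a return barrier of 18.6 kcal/mol. The path started from a single initial conformer. The guess for the barrier, 15.0 kcal/mol, lay 1.9 kcal/mol too low. Counted from the start, the final form is 1.7 kcal/mol lower. The guess for the end minus the start, 0.6 kcal/mol, proved 2.3 kcal/mol too high.

Next, read the shape around the moving part. C4 and C3 trade places: C4 is on the side of O1 before the turn, C3 after the turn. The torsion O1-C6-N2-C3 reads 57° in the transition structure, against about 160° before the turn and about 0° after the turn. The torsion angle O1-C6-N2-C4 goes from about 0° before the turn to -60° at the saddle and to about -165° after the turn. At the transition state both groups on N2 lean toward O1, one on each face of the carbonyl plane.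

Then look at the bond itself. C6-N2 stands at 1.44 Å in the transition state, against 1.36 Å before the turn and 1.36 Å after the turn. On the axis at the saddle point the forecaster said 1.45 Å, which is 0.01 Å too long. The angle sum at N2 moves from 357° through about 330° in the transition state to 359°.

The quinoline side takes part too. C6-C7 reads 1.50 Å at the saddle, against 1.51 Å before the turn and 1.51 Å after the turn. C7-C6 turns as well on the way. At the transition state the twist about C7-C6 (zero when flat) comes to about 5°; it is about 25° before the turn and about 20° after the turn.

Two notes finish the answer. Just one of the two paths over the top was computed. The second note concerns where the energies come from. The potential was trained to match ωB97M-V in def2-TZVPD.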